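`CC(C)/[CH:1]=[S+:2]/[O-:5].C/[CH:9]=[CH:4]/C(F)(F)F`

Both reactions start from the same partner, `CC(C)/[CH:1]=[S+:2]/[O-:5]`, which has an isopropyl group on C1, with sulfur S2 next to C1 and oxygen O5 on S2. The other partner is an alkene with a methyl group on C9 and the varied group on C4: trifluoromethyl in `C/[CH:9]=[CH:4]/C(F)(F)F` and 3-furyl in `C/[CH:9]=[CH:4]/c1ccoc1`. Two bonds form, C1-C9 and O5-C4, while C9-C4 and C1-S2 each drop to a single bond. The product contains a five-membered ring of C1, S2, O5, C4 and C9. The varied group stands directly on C4, an atom that gains a bond.

From the structures the forecaster reasoned that C4 would develop electron deficiency as the carbon-oxygen bond formed. The forecaster expected the 3-furyl ring to spread partial charge away from C4 by conjugation. That ring should also raise the occupied frontier orbital of the alkene and so improve its match with the empty orbital of the dipole. A trifluoromethyl group was expected to do the opposite, since it could not conjugate and would withdraw electron density from C4. The forecaster concluded that the 3-furyl member would have the lower barrier and that the gap would come mostly from conjugation at C4 and orbital matching.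

Unless something else is named, an energy here is an electronic energy at ωB97M-V/def2-TZVP on geometries from B3LYP-D3(BJ)/def2-SVP in the gas phase, and a barrier is counted from the separated molecules. On the direction of the effect, the blind forecast that the 3-furyl member would have the lower barrier holds: the barrier in electronic energy above the separated molecules at ωB97M-V/def2-TZVP//B3LYP-D3(BJ)/def2-SVP in the gas phase for the trifluoromethyl member, 21.7 kcal/mol, is higher than that for the 3-furyl member, 19.0 kcal/mol. From one member to the other, the barrier in electronic energy above the separated molecules at ωB97M-V/def2-TZVP//B3LYP-D3(BJ)/def2-SVP in the gas phase of the 3-furyl member lies 2.7 kcal/mol below that of the trifluoromethyl member. The blind forecast of 3.0 kcal/mol for the gap by which the 3-furyl member would lie below the other, both barriers taken in electronic energy above the separated molecules at ωB97M-V/def2-TZVP//B3LYP-D3(BJ)/def2-SVP in the gas phase, came out 0.3 kcal/mol too large, which counts as a hit.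

Now the transition states, where the reacting atoms of each member form a ring of five atoms in an endo arrangement. Endo and exo go by the alkene's methyl group here, and not by its trifluoromethyl or aryl group. Bond orders are Wiberg bond orders in the IAO basis and charges are IAO charges, at B3LYP-D3(BJ)/def2-SVP. The varied group stands on C4. The next bond to look at is O5-C4. O5-C4 at the transition state of the 3-furyl member, 2.35 Å, is longer than that bond at the transition state of the trifluoromethyl member, 2.11 Å. At the other end of the alkene stands C9, the partner of C1. C1-C9 at the transition state of the trifluoromethyl member, 2.19 Å, is longer than that bond at the transition state of the 3-furyl member, 2.11 Å. C1-C9 is further along than O5-C4 at the transition state of the 3-furyl member. At the oxygen end of the bond to C4, the charge on O5 at the transition state of the 3-furyl member, -0.75 e, is more negative than that at the transition state of the trifluoromethyl member, -0.69 e. At the carbon end, the charge on C4 at the transition state of the 3-furyl member, -0.07 e, is more positive than that at the transition state of the trifluoromethyl member, -0.12 e. The two members are about the same in the charge on C1 and the charge on C9, all at the transition state. The transition state is early in both members.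

The step closes on the rings `CC(C)[C@H]1SO[C@H](C(F)(F)F)[C@H]1C` and `CC(C)[C@H]1SO[C@H](c2ccoc2)[C@H]1C`. The reaction energy in electronic energy between the separate, relaxed molecules of the two sides at ωB97M-V/def2-TZVP//B3LYP-D3(BJ)/def2-SVP in the gas phase for the trifluoromethyl member, -33.4 kcal/mol, and that for the 3-furyl member, -33.6 kcal/mol, are about the same.

Does the O5-C4 distance at the transition state go along with the barrier here?

In this pair the lower barrier in electronic energy above the separated molecules at ωB97M-V/def2-TZVP//B3LYP-D3(BJ)/def2-SVP in the gas phase goes with the longer O5-C4 distance at the transition state.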